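`O[c:8]1[n:4][nH:3]c[cH:9]1`

Let us draw the small ring in which everything happens: three atoms, C9, H9 and C8, with the hydrogen bridging the two neighbouring carbons of a five-membered heterocycle. We write the reaction of the hydroxy member as `O[c:8]1[n:4][nH:3]c[cH:9]1>>O[C@H:8]1[N-:4][NH:3]C=[C+:9]1` and that of the hydrogen member as `c1[cH:9][cH:8][n:4][nH:3]1>>C1=[C+:9][CH2:8][N-:4][NH:3]1`. In both, C9-H9 breaks and C8-H9 forms. C8 becomes a saturated carbon, C9 is drawn with a positive formal charge, and N4, the neighbour of C8, is drawn with a negative one.

What is changed between the two? Only the group on C8. In `O[c:8]1[cH:9]c[nH:3][n:4]1` it is a hydroxy group, in `[cH:9]1[cH:8][n:4][nH:3]c1` a hydrogen. The group stands on the atom that receives H9, one of the three atoms of the ring we have just drawn.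

We put three questions on the board. What does the hydroxy group do to the height of the barrier? How far has H9 travelled at each saddle point? Where does each step end?

We need a convention for the energies: barriers are counted from the minimum at the reactant end of the path; unless something else is named they are given in electronic energy, in the gas phase, at ωB97M-V/def2-TZVP//B3LYP-D3(BJ)/def2-SVP. The calculation gives the answer on the height: from the hydrogen member to the hydroxy member the barrier in electronic energy above the minimum at the reactant end of the path at ωB97M-V/def2-TZVP//B3LYP-D3(BJ)/def2-SVP in the gas phase goes up by 7.2 kcal/mol, from 85.8 kcal/mol to 93.0 kcal/mol.

Now the transition states, bond by bond. The group stands on C8. We ask about C8-H9 to begin with. By the calculation, C8-H9 at the transition state of the hydrogen member, 1.17 Å, and that bond at the transition state of the hydroxy member, 1.15 Å, are about the same. Then we turn to the bond that H9 leaves. There the calculation finds that C9-H9 at the transition state of the hydrogen member, 1.56 Å, is shorter than that bond at the transition state of the hydroxy member, 1.79 Å.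

How far have the bond orders come? A word on the measure: bond orders are Wiberg bond orders in the IAO basis, at B3LYP-D3(BJ)/def2-SVP. For the bond being made, the calculation finds that the share of its change in bond order that C8-H9 has made at the transition state of the hydrogen member, 74%, is smaller than that at the transition state of the hydroxy member, 96%. For the bond being given up, the share of its change in bond order that C9-H9 has made at the transition state of the hydroxy member, 97%, is larger than that at the transition state of the hydrogen member, 79%.

Does one of the two bonds run in front of the other within a member? For the hydroxy member the calculation says that C9-H9 and C8-H9 are about equally far along at the transition state of the hydroxy member. For the hydrogen member, C9-H9 and C8-H9 are about equally far along at the transition state of the hydrogen member. As to the place of the saddle point on the path, the transition state is late in both members.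

Where does each step end? Both products carry the separated formal charges that we drew at the start. The calculation finds that the reaction energy in electronic energy between the minima at the two ends of the path at ωB97M-V/def2-TZVP//B3LYP-D3(BJ)/def2-SVP in the gas phase for the hydrogen member, 82.3 kcal/mol, is lower than that for the hydroxy member, 93.0 kcal/mol.

We come back to the departing hydrogen. Which C9-H9 distance at the transition state goes with the lower barrier?

In this pair the lower barrier in electronic energy above the minimum at the reactant end of the path at ωB97M-V/def2-TZVP//B3LYP-D3(BJ)/def2-SVP in the gas phase goes with the shorter C9-H9 distance at the transition state.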